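`C/[C:3]([CH3:1])=[CH:9]/[CH:6]=[N:4]/c1cccc(C#N)c1>>C[C:3](=[CH2:1])/[CH:9]=[CH:6]\[NH:4]c1cccc(C#N)c1`

`C/[C:3]([CH3:1])=[CH:9]/[CH:6]=[N:4]/C1CC1>>C[C:3](=[CH2:1])/[CH:9]=[CH:6]\[NH:4]C1CC1`

The two reactions drawn here belong to one class: read from left to right, each is a [1,5] sigmatropic shift of hydrogen from a methyl group, cis to the imine carbon and facing the lone pair of nitrogen, to the nitrogen of a 1-azadiene, giving a dienamine.

The single change between the two structures is the group on N4: the 3-cyanophenyl member carries a 3-cyanophenyl group there, the cyclopropyl member a cyclopropyl group. All other atoms are common to both reactants. The 3-cyanophenyl group is a benzene ring of six carbons with a cyano group meta to the point of attachment; the cyclopropyl group is a ring of three carbons. Each reactant is an imine: N4 is doubly bonded to C6, C6 is singly bonded to C9, and C9 is doubly bonded to C3, which bears two methyl groups. One of these is C1, the carbon that holds H1. In both members H1-C1 breaks and H1-N4 forms in the same step. C1-C3 rises to a double bond, C3-C9 drops to a single bond, C9-C6 rises to a double bond and C6-N4 drops to a single bond. The changed group sits on a reacting atom: it is bonded directly to N4, the atom that receives H1. In each product N4 bears the former H1, the changed group and C6; C3 bears the methylene end C1 and the untouched methyl group.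

Gaps of 1.0 kcal/mol or less are left uncalled; the barriers are given at B3LYP-D3(BJ)/def2-SVP, in the gas phase, all of them; both kinds of energy are computed on one set of geometries, optimised at B3LYP-D3(BJ)/def2-SVP, with the harmonic frequencies from there; the two barriers have the same kind of zero: the reactant at its lowest located minimum; a zero-point-corrected energy holds the electronic energy and the zero-point energy of the harmonic vibrations.

In electronic energy one finds a barrier of 25.4 kcal/mol for the 3-cyanophenyl member and of 28.6 kcal/mol for the cyclopropyl member; the 3-cyanophenyl member's is the lower by 3.2 kcal/mol.

In the zero-point-corrected energy, the 3-cyanophenyl member has a barrier of 22.5 kcal/mol and the cyclopropyl member one of 25.9 kcal/mol; the gap is 3.4 kcal/mol, and the lower barrier is the 3-cyanophenyl member's.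

The change from electronic energy to the zero-point-corrected energy moves the 3-cyanophenyl member's barrier by -2.9 kcal/mol and the cyclopropyl member's by -2.7 kcal/mol; with its sign, as the cyclopropyl member's barrier less the 3-cyanophenyl member's, the gap reads +3.2 kcal/mol and then +3.4 kcal/mol: a move of 0.2 kcal/mol.

Taking the counted pairs of the class together, 59 pairs of 47 reactions, 2.8 kcal/mol is the median size of a barrier's move and 0.1 kcal/mol that of a gap's; eight of ten gaps move by 0.2 kcal/mol or less; of the 44 pairs whose gap is called in electronic energy, the order in the zero-point-corrected energy is the same in 43, the reverse in none and too close to call in 1; this pair is among those counted.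

When a further pair of the class is taken up, the gap in the zero-point-corrected energy is usually found within 0.2 kcal/mol of the gap in electronic energy; a single barrier is another matter: its median move, 2.8 kcal/mol, is at least twice the gap's, 0.1 kcal/mol; the 0.2 kcal/mol comes from the spread of the gaps' moves and says nothing of the error of the harmonic treatment.

Here the gap moves by 0.2 kcal/mol, which is within the allowance of 0.2 kcal/mol; the order of the two holds, with the 3-cyanophenyl member the lower in electronic energy as in the zero-point-corrected energy.

How often such an estimate holds was counted on some computed cases of the class; for further cases it may hold less often.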